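`C/[N+:9]([CH2-:2])=[CH:1]\C#N.FC(F)(F)C(F)(F)[CH:6]=[CH2:7]>>C[N:9]1[CH2:2][CH2:7][C@@H:6](C(F)(F)C(F)(F)F)[C@@H:1]1C#N`

`C/[N+:9]([CH2-:2])=[CH:1]\C#N.C[CH:6]=[CH2:7]>>C[N:9]1[CH2:2][CH2:7][C@H:6](C)[C@H:1]1C#N`

The pair shown is made of two reactions of a single class: from left to right as drawn, a 1,3-dipolar cycloaddition of an azomethine ylide to an alkene each time.

In both reactions the left-hand side holds the same azomethine ylide. Its nitrogen N9 bears a methyl group, a formal positive charge and two other carbons: the methylene end C2, drawn with a formal negative charge, and C1, which bears the cyano group and is double-bonded to N9. The second molecule on the left is a terminal alkene, with C6 and C7 as its double-bonded carbons and C7 as the unsubstituted methylene end. The right-hand side of each reaction is one neutral molecule, a saturated five-membered ring with one nitrogen. Its ring atoms run N9, C2, C7, C6, C1. Two bonds form, C1-C6 and C2-C7, and neither is present on the left-hand side. C6-C7 drops to a single bond. The double bond of the ylide between its nitrogen and its cyano-bearing carbon is a single bond on the right-hand side, where both formal charges are gone. No connection between atoms is lost. The one group that changes is the substituent on C6: pentafluoroethyl in the pentafluoroethyl member, methyl in the methyl member. On the left-hand side it sits directly on C6, a carbon of the alkene double bond. On the right-hand side it sits on the same atom, now a ring carbon and one end of the new bond C1-C6.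

Both reaction energies are defined alike: the difference between the separate, relaxed molecules of the two sides, with the left-hand side subtracted; lower means further towards the negative; at 1.0 kcal/mol or less apart, two reaction energies are too close to call; in the solvent model no structure is relaxed again: reactants and products stand as optimised in the gas phase; what is compared throughout is the electronic reaction energy at B3LYP-D3(BJ)/def2-SVP.

The pentafluoroethyl member has a reaction energy of -60.4 kcal/mol in the gas phase, the methyl member one of -57.7 kcal/mol: a difference of 2.7 kcal/mol, and the pentafluoroethyl member lies lower.

In a conductor-like polarizable continuum model of toluene the pentafluoroethyl member shows a reaction energy of -57.7 kcal/mol, the methyl member one of -55.2 kcal/mol; the difference comes to 2.5 kcal/mol, and the lower value belongs to the pentafluoroethyl member.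

On paper, the methyl member's reaction forwards and the pentafluoroethyl member's backwards add up to an exchange, whose energy is the methyl member's reaction energy less the pentafluoroethyl member's.

The shifts from the gas phase to the conductor-like model of toluene are +2.7 kcal/mol (the pentafluoroethyl member) and +2.5 kcal/mol (the methyl member); with its sign, the difference is +2.7 kcal/mol before and +2.5 kcal/mol after the change, 0.2 kcal/mol apart.

From 354 reactions of this class 381 pairs were formed and counted: one reaction energy shifts by 2.3 kcal/mol and a pair's difference by 0.3 kcal/mol (median sizes); in eight pairs out of ten the difference changes by 0.5 kcal/mol at most; ranking is possible in the gas phase for 298 pairs: in the conductor-like model of toluene the ranking comes out the same in 288, opposite in none, too close to call in 10; this pair was itself counted.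

In the case of one more pair from this class, the difference in the gas phase serves as the estimate in the conductor-like model of toluene, to within 0.5 kcal/mol eight times out of ten; in 288 of the 298 ranked pairs the lower member stays the same; the 0.3 kcal/mol of a difference compares with 2.3 kcal/mol for a reaction energy on its own: at least double; the 0.5 kcal/mol reflects how the differences scatter, not how accurate the continuum model is.

Carried over unchanged, this pair's difference would be off by 0.2 kcal/mol, within the 0.5 kcal/mol allowed; the ranking is the same both times: the pentafluoroethyl member lies lower in the gas phase and in the conductor-like model of toluene.

How often such an estimate holds was counted on some computed cases of the class; for further cases it may hold less often.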